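I read the drawing first: `C[N:2]([SiH3:7])[C:4](OC1CC1)=[O:3]>>C/[N:2]=[C:4](\OC1CC1)[O:3][SiH3:7]`. On the left, N2 carries a methyl group and the silyl group, Si7, and it is bonded to C4. C4 holds O3 by a double bond. C4 also holds a second oxygen, and that oxygen leads to a three-membered carbon ring. So the reacting atoms form a chain: Si7, N2, C4, O3. On the right, Si7 sits on O3, N2 keeps its methyl group, and C4 keeps the oxygen with the ring.

As drawn, from left to right, this step is a 1,3-shift of a silyl group from nitrogen to oxygen.

I write down the bond changes. Si7-O3 forms. Si7-N2 breaks. N2-C4 rises to a double bond. C4-O3 drops to a single bond. The methyl group and the oxygen with the ring appear in none of these changes.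

Now I fix the structures. The saddle point and the minima on both sides were optimised at B3LYP-D3(BJ)/def2-SVP, in gas phase. B3LYP-D3(BJ)/def2-TZVP and PBE0-D3(BJ)/def2-SVP are single points on those structures. How high is the barrier for carrying Si7 across to O3? How far does that number differ from level to level? What does the reaction energy come to at each level?

Now the energies: what follows is electronic energy at B3LYP-D3(BJ)/def2-SVP in the gas phase wherever nothing else is named, with each barrier counted from the reactant at its lowest located minimum.

I take the basis set first. Going from B3LYP-D3(BJ)/def2-SVP to B3LYP-D3(BJ)/def2-TZVP//B3LYP-D3(BJ)/def2-SVP, in electronic energy in the gas phase, moves the barrier, counted from the reactant at its lowest located minimum, by 0.9 kcal/mol, which counts as about the same. Then I turn to the other functional. Going from B3LYP-D3(BJ)/def2-SVP to PBE0-D3(BJ)/def2-SVP//B3LYP-D3(BJ)/def2-SVP, in electronic energy in the gas phase, lowers the barrier, counted from the reactant at its lowest located minimum, by 1.8 kcal/mol.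

Now the barriers themselves, in that order of levels. Keeping the structures of the saddle point and of the minima on both sides as B3LYP-D3(BJ)/def2-SVP gave them, the barrier in electronic energy above the reactant at its lowest located minimum in the gas phase is 20.0 kcal/mol at B3LYP-D3(BJ)/def2-SVP, 19.2 kcal/mol at B3LYP-D3(BJ)/def2-TZVP and 18.3 kcal/mol at PBE0-D3(BJ)/def2-SVP.

I move on to the two sides of the step, in the same order of levels. The calculation gives a 12.9 kcal/mol reaction energy in electronic energy between the separate, relaxed molecules of the two sides at B3LYP-D3(BJ)/def2-SVP in the gas phase. Next comes an 11.3 kcal/mol reaction energy in electronic energy between the separate, relaxed molecules of the two sides at B3LYP-D3(BJ)/def2-TZVP//B3LYP-D3(BJ)/def2-SVP in the gas phase. Then I note a 14.1 kcal/mol reaction energy in electronic energy between the separate, relaxed molecules of the two sides at PBE0-D3(BJ)/def2-SVP//B3LYP-D3(BJ)/def2-SVP in the gas phase.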